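The forecaster could see no number of the calculation. It could see the structures, the level, the medium and the bonds that change. The reaction as drawn is `CCC(=O)[N-:6][N+:1](C)=[CH2:2].N#CC[C:7]#[CH:8]>>CCC(=O)[N:6]1[N:1](C)[CH2:2][CH:8]=[C:7]1CC#N`.

As drawn, from left to right, this step is a 1,3-dipolar cycloaddition of an azomethine imine to an alkyne.

Partner A is `[CH2:2]=[N+:1](C)[N-:6]C(=O)CC`, which bears N1, C2 and N6, and partner B is `[CH:8]#[C:7]CC#N`, which bears C7 and C8. In partner A, N1 carries a methyl group and a positive formal charge, and it stands between the methylene end C2 and N6. N6 carries a negative formal charge and an acyl group. In partner B, C7 carries the cyanomethyl group and C8 carries a hydrogen. Two new bonds form, C2-C8 and N6-C7. As drawn, C2-N1 drops to a single bond and the triple bond C8-C7 becomes a double bond. The product holds a five-membered ring.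

What should a reader of these structures alone look for? The forecaster reasoned that the acyl group drew electron density away from N6. It mistakenly concluded that N6 was a weaker nucleophile than C2, though in an azomethine imine the terminal nitrogen, here N6, is the nucleophilic end. It expected a shorter C2-C8 than N6-C7 at the transition state. It reasoned that the cyanomethyl group on C7 would reinforce that difference.

The height of the barrier was a separate question. The forecaster reasoned that the barrier would depend on an alkyne without strong activation and a dipole stabilised by acylation. The position of the transition state came from the overall energy change. Two strong new bonds would replace an alkyne pi bond and the charge separation of the dipole, so the forecaster expected a strongly exothermic step and an early transition state.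

What does the saddle point look like? The optimised structure has a C2-C8 distance of 2.29 Å at the transition state. The forecast of 2.20 Å for C2-C8 was 0.09 Å too short, which counts as a hit.

The other new bond comes next, with an N6-C7 distance of 2.33 Å. The forecast of 2.45 Å for N6-C7 was 0.12 Å too long, which counts as a hit. For comparison, the path ends with a C2-C8 distance of 1.51 Å at the product end of the path and an N6-C7 distance of 1.42 Å.

By bond order is meant the Wiberg bond order in the IAO basis, by charge the IAO charge, at B3LYP-D3(BJ)/def2-SVP. How far, then, have the bonds come at the saddle point? The two new contacts carry a C2-C8 bond order of 0.28 at the transition state and an N6-C7 bond order of 0.21. Beside these stand a C2-N1 bond order of 1.43 and a C8-C7 bond order of 2.59. C2-C8 has made 28% of its change in bond order, and N6-C7 has made 21% of its change in bond order. On average the two forming bonds stand at 24% of their change in bond order, and the structure has a synchronicity of 0.85 at the transition state. The blind forecast that the transition state would be early holds: this is an early transition state.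

How many stages does the path have? The path runs in one stage.

Which way does charge travel on the way to the saddle point? Partner A has given up 0.05 e of charge at the transition state, and partner B has taken up 0.05 e of charge at the transition state. On partner A, the calculation puts a charge of -0.37 e on N6 at the reactant end of the path and a charge of -0.31 e on N6 at the transition state. At the methylene end it has a charge of -0.23 e on C2 at the reactant end of the path and a charge of -0.17 e on C2 at the transition state. The orbitals of the separate molecules come next: the gap from the HOMO of partner A to the LUMO of partner B at B3LYP-D3(BJ)/def2-SVP, 6.1 eV, is smaller than the gap from the HOMO of partner B to the LUMO of partner A at B3LYP-D3(BJ)/def2-SVP, 6.5 eV.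

What does it cost to reach this geometry, and what comes back? The setting, unless another is named: electronic energy, ωB97M-V/def2-TZVP//B3LYP-D3(BJ)/def2-SVP, the gas phase, with a barrier measured from the separated molecules. In the split of the climb into distortion and interaction, the 22.0 kcal/mol of electronic energy to distort partner A, the 7.7 kcal/mol of electronic energy to distort partner B and the electronic interaction energy of -23.5 kcal/mol between them add up to the barrier of 6.2 kcal/mol in electronic energy above the separated molecules at B3LYP-D3(BJ)/def2-SVP in the gas phase. Over the whole step, the calculation arrives at a reaction energy of -68.0 kcal/mol in electronic energy between the separate, relaxed molecules of the two sides at ωB97M-V/def2-TZVP//B3LYP-D3(BJ)/def2-SVP in the gas phase.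

How high is the barrier across the methods? One set of structures, the saddle point and the minima on both sides as optimised at B3LYP-D3(BJ)/def2-SVP, gives a barrier in electronic energy above the separated molecules in the gas phase of 6.2 kcal/mol at B3LYP-D3(BJ)/def2-SVP, 10.7 kcal/mol at M06-2X/6-311+G(d,p), 9.0 kcal/mol at M06-2X/6-31G(d), 11.2 kcal/mol at ωB97X-D/6-311+G(d,p) and 10.9 kcal/mol at ωB97M-V/def2-TZVP. The blind forecast of 14.0 kcal/mol for the barrier in electronic energy above the separated molecules at ωB97M-V/def2-TZVP//B3LYP-D3(BJ)/def2-SVP in the gas phase was 3.1 kcal/mol too high.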